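`O=C1CC[N+:5](=[CH2:2])[N-:1]1.Fc1c(F)c(F)c([C:4]#[CH:8])c(F)c1F>>O=C1CC[N:5]2[CH2:2][C:4](c3c(F)c(F)c(F)c(F)c3F)=[CH:8][N:1]12`

`O=C1CC[N+:5](=[CH2:2])[N-:1]1.Fc1cccc([C:4]#[CH:8])c1>>O=C1CC[N:5]2[CH2:2][C:4](c3cccc(F)c3)=[CH:8][N:1]12`

Read from left to right, both reactions drawn here are of one class: each is a 1,3-dipolar cycloaddition of an azomethine imine to an alkyne.

The pentafluorophenyl member and the 3-fluorophenyl member start from the same azomethine imine. It is built on a five-membered ring of N1, N5, two methylene carbons and a carbonyl carbon. N1 carries the formal negative charge and sits next to the carbonyl; N5 carries the formal positive charge and holds a methylene end, C2, through a double bond. The partner in each case is a terminal aryl alkyne: C8 carries the hydrogen, and C4 carries the aryl ring.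

The same changes happen in both reactions. C2-C4 forms and N1-C8 forms, so the methylene end joins the alkyne carbon that bears the aryl ring, and the ring nitrogen joins the terminal carbon. No bond breaks outright. C2-N5 drops to a single bond, and C4-C8, a triple bond in the alkyne, is a double bond in the product.

The one thing changed is the aryl ring on C4, an atom that gains a bond. In the pentafluorophenyl member that ring has fluorine on all five free positions. In the 3-fluorophenyl member it has a single fluorine, at the meta position, two ring bonds away from the carbon attached to C4. Each product is a bicycle: the new five-membered ring of N5, C2, C4, C8 and N1 shares both nitrogens with the old ring and keeps the aryl ring on C4.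

The two barriers have the same kind of zero: the separated molecules; which barrier is the lower is said only for gaps over 1.0 kcal/mol; both kinds of energy rest on the geometries computed at B3LYP-D3(BJ)/def2-SVP, and the harmonic frequencies are computed there too; every barrier below is computed at B3LYP-D3(BJ)/def2-SVP in the gas phase; the free energies are for 298.15 K, each molecule taken as an ideal gas at 1 atm; two freely moving molecules have become one body at the saddle point, which trades translation and rotation for vibration, and the free energy counts this trade where the electronic energy does not. For the pentafluorophenyl member the barrier in electronic energy is 3.2 kcal/mol, for the 3-fluorophenyl member it is 6.3 kcal/mol; the pentafluorophenyl member's is the lower by 3.1 kcal/mol. The barriers in free energy are 17.0 kcal/mol for the pentafluorophenyl member and 19.7 kcal/mol for the 3-fluorophenyl member; the gap is 2.7 kcal/mol, and the lower barrier is the pentafluorophenyl member's. From electronic energy to free energy the pentafluorophenyl member's barrier moves by +13.8 kcal/mol and the 3-fluorophenyl member's by +13.4 kcal/mol; with its sign, as the 3-fluorophenyl member's barrier less the pentafluorophenyl member's, the gap reads +3.1 kcal/mol and then +2.7 kcal/mol: a move of 0.4 kcal/mol. Taking the counted pairs of the class together, 147 pairs of 168 reactions, the median size of a barrier's move is 13.7 kcal/mol, that of a gap's move 0.6 kcal/mol; 1.0 kcal/mol or less is the move of eight gaps in ten; 103 of the pairs have a gap that is called in electronic energy: in free energy the order is kept in 92 of these, turned round in none and too close to call in 11; this pair is one of those counted. When a further pair of the class is taken up, the gap in free energy is usually found within 1.0 kcal/mol of the gap in electronic energy; the barriers themselves move at least twice as far: 13.7 kcal/mol in the median against 0.6 kcal/mol; none of these numbers says how accurate the harmonic treatment is. With 0.4 kcal/mol, the move of this pair's gap lies within the allowance of 1.0 kcal/mol; the order of the two holds, with the pentafluorophenyl member the lower in electronic energy as in free energy.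

How often such an estimate holds was counted on some computed cases of the class; for further cases it may hold less often.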